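Read off the structures of `CC[S-:6].C[CH2:4][N+:1](C)(C)C>>CC[S:6][CH2:4]C.C[N:1](C)C`, S6 carries an ethyl group and a formal negative charge, while N1 carries three methyl groups, the ethyl group through C4, and a formal positive charge. C4 is a methylene carbon with one methyl group beside it and N1 as its other heavy neighbour. As drawn, from left to right, this step is a bimolecular nucleophilic substitution at an onium salt by an anion. In the same step S6-C4 forms and C4-N1 breaks. The left side holds two ions of opposite charge. The right side holds two molecules with no formal charge: a sulfur atom with two ethyl groups and a nitrogen atom with three methyl groups.

From these structures one would expect easy access to C4, a primary carbon with a single methyl group. The forecaster judged the sulfur anion a soft, polarizable nucleophile well matched to this carbon. It reasoned that trimethylamine would be only a fair leaving group. The forecaster expected a quaternary ammonium ion to be harder to displace than a halide or a sulfonate. It therefore expected a barrier above that for a thiolate attacking an ethyl halide. That barrier should still be accessible. For the overall change, a carbon-sulfur bond in a neutral thioether would replace a carbon-nitrogen bond in a cation. The forecaster reasoned that this exchange should run clearly downhill, with a stable amine released and both charges neutralized.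

How high does the saddle point lie? Here the level is ωB97M-V/def2-TZVP//B3LYP-D3(BJ)/ma-def2-SVP (with p functions on hydrogen) in a conductor-like polarizable continuum model of acetonitrile, energies are told in electronic energy and a barrier is measured from the separated molecules, save where something else is named; the geometries were optimised in that medium too. The calculation finds a barrier of 24.9 kcal/mol at ωB97M-V/def2-TZVP//B3LYP-D3(BJ)/ma-def2-SVP (with p functions on hydrogen) in a conductor-like polarizable continuum model of acetonitrile, in electronic energy, above the separated molecules. The blind forecast of 20.0 kcal/mol for the barrier in electronic energy above the separated molecules at ωB97M-V/def2-TZVP//B3LYP-D3(BJ)/ma-def2-SVP (with p functions on hydrogen) in a conductor-like polarizable continuum model of acetonitrile was 4.9 kcal/mol too low.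

The same saddle point can be quoted in other kinds of energy, each correct for what it counts. Zero-point energy comes next and brings a barrier of 22.7 kcal/mol at ωB97M-V/def2-TZVP//B3LYP-D3(BJ)/ma-def2-SVP (with p functions on hydrogen) in a conductor-like polarizable continuum model of acetonitrile, in electronic energy with zero-point energy, above the separated molecules. Enthalpy follows with a barrier of 23.3 kcal/mol at ωB97M-V/def2-TZVP//B3LYP-D3(BJ)/ma-def2-SVP (with p functions on hydrogen) in a conductor-like polarizable continuum model of acetonitrile, in enthalpy, above the separated molecules. The quantity that enters a rate constant is the height of the saddle point with heat and entropy both counted. The harmonic treatment yields a barrier of 32.9 kcal/mol at ωB97M-V/def2-TZVP//B3LYP-D3(BJ)/ma-def2-SVP (with p functions on hydrogen) in a conductor-like polarizable continuum model of acetonitrile, in free energy (harmonic, 1 atm), above the separated molecules. A change of standard state turns this into a barrier of 31.0 kcal/mol at ωB97M-V/def2-TZVP//B3LYP-D3(BJ)/ma-def2-SVP (with p functions on hydrogen) in a conductor-like polarizable continuum model of acetonitrile, in free energy (harmonic, 1 M), above the separated molecules. The low modes after Grimme bring a barrier of 33.9 kcal/mol at ωB97M-V/def2-TZVP//B3LYP-D3(BJ)/ma-def2-SVP (with p functions on hydrogen) in a conductor-like polarizable continuum model of acetonitrile, in free energy (low modes after Grimme, 1 atm), above the separated molecules. With the same low modes and the other standard state, the calculation reaches a barrier of 32.0 kcal/mol at ωB97M-V/def2-TZVP//B3LYP-D3(BJ)/ma-def2-SVP (with p functions on hydrogen) in a conductor-like polarizable continuum model of acetonitrile, in free energy (low modes after Grimme, 1 M), above the separated molecules.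

Where does the step lead? The path ends with a -8.8 kcal/mol reaction energy at ωB97M-V/def2-TZVP//B3LYP-D3(BJ)/ma-def2-SVP (with p functions on hydrogen) in a conductor-like polarizable continuum model of acetonitrile, in electronic energy, between the minima at the two ends of the path. The geometry level has a -5.7 kcal/mol reaction energy at B3LYP-D3(BJ)/ma-def2-SVP (with p functions on hydrogen) in a conductor-like polarizable continuum model of acetonitrile, in electronic energy, between the minima at the two ends of the path. The step has a -13.4 kcal/mol reaction energy at ωB97M-V/def2-TZVP//B3LYP-D3(BJ)/ma-def2-SVP (with p functions on hydrogen) in a conductor-like polarizable continuum model of acetonitrile, in electronic energy, between the separate, relaxed molecules of the two sides. The blind forecast of -25.0 kcal/mol for the reaction energy in electronic energy between the separate, relaxed molecules of the two sides at ωB97M-V/def2-TZVP//B3LYP-D3(BJ)/ma-def2-SVP (with p functions on hydrogen) in a conductor-like polarizable continuum model of acetonitrile was 11.6 kcal/mol too low.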